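Question: for the fragmentation `C=[C:4]1[O:2][C:9](=O)[CH:8]1C>>C=[C:4]=[CH:8]C.O=[C:9]=[O:2]`, what would one forecast from the structures alone for the barrier, for the lengths of the two breaking bonds and for the position of the transition state, and what does the calculation give?

The forecaster thought at once of a four-membered lactone ring that would fall apart into two closed-shell pieces. It reasoned that the two ring bonds would give way while no new bond appears. The forecaster pictured the electrons of the broken bonds pairing up into an added double bond on the hydrocarbon piece. It reasoned that loosening two sigma bonds of a four-membered ring should demand an awkward orbital alignment, so the barrier should stay appreciable. The forecaster held that the methyl and methylene groups would take a little off that barrier. It expected the polarised carbon-oxygen ring bond to be stretched beyond the carbon-carbon one. The forecaster judged that both bonds would be stretched while the fragments would still be unfinished, so the transition state should be central.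

Now the structures as drawn. The reactant `C=[C:4]1[O:2][C:9](=O)[CH:8]1C` holds a ring of four atoms, O2, C4, C8 and C9. C4 bears the exocyclic methylene group, C8 bears the methyl group and a hydrogen, and C9 bears the carbonyl oxygen. C8-C9 breaks and C4-O2 breaks. C8-C4 rises to a double bond and C9-O2 rises to a double bond. The products are `C=[C:4]=[CH:8]C` and `O=[C:9]=[O:2]`. The four reacting atoms are the ring itself.

The geometry comes next. At the saddle point the calculation gives C8-C9 at 1.77 Å and C4-O2 at 2.14 Å at the transition state. For what follows, by bond order is meant the Wiberg bond order in the IAO basis, by charge the IAO charge, at B3LYP-D3(BJ)/def2-SVP on the data set's geometries. The two breaking bonds appear as C8-C9 with a bond order of 0.56 at the transition state and C4-O2 with a bond order of 0.21. The other two ring bonds appear as C8-C4 with a bond order of 1.27 and C9-O2 with a bond order of 1.47. On how far each breaking bond has come: C8-C9 stands at 40% of its change in bond order, and C4-O2 stands at 80% of its change in bond order. The calculation also gives a synchronicity of 0.67 at the transition state, and on average the two breaking bonds stand at 60% of their change in bond order at the transition state. The charges around the ring are given as O2 with a charge of -0.51 e and C9 with a charge of 0.58 e, beside C8 with a charge of -0.24 e and C4 with a charge of 0.25 e.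

The question of height remains. On the convention of the energies: barriers are counted from the reactant as the data set optimised it on its own; unless something else is named they are given in electronic energy, in the gas phase, at B3LYP-D3/TZVP. The energies are the RGD1 data set's own, at B3LYP-D3/TZVP; the set assigned the saddle point to this reaction with a trained classifier and reports no path followed from it at a DFT level; bond orders and charges are ours, at B3LYP-D3(BJ)/def2-SVP on the data set's geometries. For the fragmentation the calculation gives a barrier of 44.0 kcal/mol in electronic energy at B3LYP-D3/TZVP in the gas phase (above the reactant as the data set optimised it on its own). Between the two sides it gives a reaction energy of -6.0 kcal/mol in electronic energy at B3LYP-D3/TZVP in the gas phase (between the molecules of the two sides, each as the data set optimised it on its own). For the back reaction it gives a 50.0 kcal/mol reverse barrier in electronic energy at B3LYP-D3/TZVP in the gas phase (above the separate products, each as the data set optimised it on its own).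

The verdicts can be taken item by item. On the carbon-carbon ring bond: the blind forecast of 2.10 Å for C8-C9 at the transition state came out 0.33 Å too long. On the carbon-oxygen ring bond: the forecast of 2.05 Å for C4-O2 came out 0.09 Å too short, which counts as a hit. On the position of the saddle point: the blind forecast that the transition state would be central holds: this is a central transition state. On the height: the blind forecast of 36.0 kcal/mol for the barrier in electronic energy at B3LYP-D3/TZVP in the gas phase (above the reactant as the data set optimised it on its own) came out 8.0 kcal/mol too low.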